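In `C[C:9](/[CH:3]=[N:6]/c1ccc(Cl)cc1)=[N+:4]=[N-:5]>>C[c:9]1[cH:3][n:6](-c2ccc(Cl)cc2)[n:5][n:4]1` one bond has to be made, N6-N5, and no link between two atoms has to be broken. As drawn, from left to right, this step is a ring closure of an alpha-diazoimine to a 1,2,3-triazole. On the reactant side, `C[C:9](/[CH:3]=[N:6]/c1ccc(Cl)cc1)=[N+:4]=[N-:5]` is an open chain with a diazo group on C9: double bonds join N4 to both C9 and N5, with a formal positive charge on N4 and a formal negative charge on the terminal N5. C9 also bears a methyl group and is joined by a single bond to C3. C3 carries one hydrogen and is the carbon of an imine, doubly bonded to N6, and N6 bears a phenyl ring with chlorine para to the nitrogen. On the product side, `C[c:9]1[cH:3][n:6](-c2ccc(Cl)cc2)[n:5][n:4]1` is a five-membered ring of C9, C3, N6, N5 and N4, with no formal charges as drawn. In this ring the methyl group stands on C9, the hydrogen on C3 and the chlorophenyl group on N6, which has three bonds to its neighbours; N4 and N5 carry no substituent. In the usual drawing of the ring, C3-C9 rises to a double bond, and N6-C3 and C9-N4 drop to single bonds. Both levels are run on one set of geometries, from B3LYP-D3(BJ)/def2-SVP; each reaction energy is taken between the minima at the two ends of the path; all energies are electronic energies in the gas phase. From M06-2X/def2-TZVP to ωB97M-V/def2-TZVP this step's reaction energy goes from -23.0 kcal/mol to -25.5 kcal/mol; that is a shift of -2.5 kcal/mol. Over 38 counted steps of this class, the same change of level shifts the reaction energy by -2.5 kcal/mol in the median, by -2.6 kcal/mol to -2.3 kcal/mol in eight of ten; this step, one of those counted, lies inside that span. On a further step of the class, take 2.5 kcal/mol off its reaction energy at M06-2X/def2-TZVP to estimate the one at ωB97M-V/def2-TZVP, allowing 0.2 kcal/mol, that span's farthest reach from its median; what the margin covers is the shift's spread among the counted steps, not the error of either level. On this step -23.0 kcal/mol less 2.5 kcal/mol gives -25.5 kcal/mol, which is the value computed at ωB97M-V/def2-TZVP to the tenth.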